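`c1cc[c:5]([C:1](=[O:8])[N-:7][Cl:4])nc1`

A: One bond has to be made and two broken: C5-N7 forms, and C5-C1 and N7-Cl4 break, in `c1cc[c:5]([C:1](=[O:8])[N-:7][Cl:4])nc1>>c1cc[c:5]([N:7]=[C:1]=[O:8])nc1.[Cl-:4]`.

B: Read the left side for me. What is attached to what?

A: C5 is a ring carbon beside the ring nitrogen, and it carries C1, the carbonyl carbon with O8. C1 is joined to N7, and N7 holds Cl4 and the formal negative charge.

B: And the right side?

A: N7 is now bonded to C5, C1 has double bonds to N7 and to O8, and Cl4 stands alone as an anion with the negative charge. C1-N7 rises to a double bond as drawn.

B: And the ring?

A: It is six-membered on both sides, with one nitrogen in it, and none of its own bonds is made or broken. The step drawn here, read from left to right, is a Hofmann rearrangement of an N-haloamide anion to an isocyanate and a halide ion.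

B: What do your numbers refer to?

A: Barriers are counted from the minimum at the reactant end of the path; unless something else is named they are given in electronic energy, in a conductor-like polarizable continuum model of water, at B3LYP-D3(BJ)/ma-def2-SVP (with p functions on hydrogen); the geometries were optimised in that medium too. Also, by bond order is meant the Wiberg bond order in the IAO basis, by charge the IAO charge.

B: Then look at the distances around N7: C5-N7, C5-C1 and N7-Cl4.

A: At 2% of the stretch of the path in which the bonds change the electronic energy at B3LYP-D3(BJ)/ma-def2-SVP (with p functions on hydrogen) in a conductor-like polarizable continuum model of water is 4.3 kcal/mol above the minimum at the reactant end of the path, with C5-N7 at 2.29 Å (bond order 0.05), C5-C1 at 1.55 Å (0.87), N7-Cl4 at 1.95 Å (0.84).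

B: Where does the transition state lie?

A: The transition state comes at 35% of the stretch of the path in which the bonds change. Its height is a 14.1 kcal/mol barrier in electronic energy above the minimum at the reactant end of the path at B3LYP-D3(BJ)/ma-def2-SVP (with p functions on hydrogen) in a conductor-like polarizable continuum model of water. Beside it stands a 21.6 kcal/mol barrier in electronic energy above the minimum at the reactant end of the path at ωB97M-V/def2-TZVP//B3LYP-D3(BJ)/ma-def2-SVP (with p functions on hydrogen) in a conductor-like polarizable continuum model of water.

B: And how far have the three bonds come there, by bond order?

A: The three forming and breaking bonds have made 41% of their change in bond order at the transition state, on average: by that measure (under 40% early, over 60% late) it is central; where it lies on the way, in per cent of the stretch, is another measure.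

B: Which stands out at that point, N7-Cl4 or the two bonds at C5?

A: At the transition state, N7-Cl4 is further along than C5-N7, and at the transition state, C5-C1 is less advanced than N7-Cl4.

B: Do the bonds change together or one after the other?

A: Along the path N7-Cl4 changes before C5-N7, and along the path N7-Cl4 changes before C5-C1.

B: At what point of the stretch does each bond reach half of its change?

A: N7-Cl4 reaches half of its change at 29% of the stretch of the path in which the bonds change, C5-C1 reaches half of its change at 46% of that stretch, and C5-N7 reaches half of its change at 49% of that stretch.

B: Now look once more at C5-N7, C5-C1 and N7-Cl4, past the transition state.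

A: At 76% of the stretch of the path in which the bonds change the electronic energy at B3LYP-D3(BJ)/ma-def2-SVP (with p functions on hydrogen) in a conductor-like polarizable continuum model of water is 21.2 kcal/mol below the minimum at the reactant end of the path, with C5-N7 at 1.48 Å (bond order 0.88), C5-C1 at 1.98 Å (0.11), N7-Cl4 at 2.89 Å (0.01). At 76% of that stretch the path is not yet at its end: the energy there lies 27.6 kcal/mol above the minimum at the product end of the path. The calculation gives a reaction energy in electronic energy between the minima at the two ends of the path at B3LYP-D3(BJ)/ma-def2-SVP (with p functions on hydrogen) in a conductor-like polarizable continuum model of water that comes to -48.8 kcal/mol. This step's reaction energy is better taken from ωB97M-V/def2-TZVP, which on the same geometries gives -41.4 kcal/mol.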